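`C[C@@H:1](C1OCCO1)[C:8](=O)[CH:5]=[N+:3]=[N-:7]`

Each reactant is drawn with a carbonyl carbon, C8, that holds two carbon neighbours: C1 and the diazo carbon C5, with N3 and N7 on it. C1 carries a methyl group, a hydrogen and the group that is changed: a dioxolanyl ring in `C[C@H:1]([C:8](=O)[CH:5]=[N+:3]=[N-:7])C1OCCO1` and a 3-furyl ring in `C[C@H:1]([C:8](=O)[CH:5]=[N+:3]=[N-:7])c1ccoc1`. In the step, C1-C5 forms, C1-C8 breaks and C5-N3 breaks, leaving a ketene and dinitrogen. The changed group stands directly on C1, an atom that gains one bond and loses another.

What should such a group do to the barrier? The forecaster pictured the migrating C1 in a three-centre arrangement with a partial positive charge on it. It reasoned that the barrier would depend on how well the groups on C1 stabilise that electron deficiency. The forecaster expected the pi system of the 3-furyl ring to delocalise the charge, much as a phenyl ring would. It thought the oxygens of the dioxolanyl group would act only inductively and pull electron density from C1. The forecaster concluded that the 3-furyl member should have the lower barrier, and it guessed a size for the gap.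

The level is ωB97M-V/def2-TZVP//B3LYP-D3(BJ)/def2-SVP in the gas phase and the energies are given in electronic energy, unless something else is named; a barrier is counted from the reactant at its lowest located minimum. The computed barriers first. The blind forecast that the 3-furyl member would have the lower barrier does not hold: the barrier in electronic energy above the reactant at its lowest located minimum at ωB97M-V/def2-TZVP//B3LYP-D3(BJ)/def2-SVP in the gas phase for the 1,3-dioxolan-2-yl member, 31.6 kcal/mol, is lower than that for the 3-furyl member, 34.9 kcal/mol. The blind forecast of 2.5 kcal/mol for the gap by which the 3-furyl member would lie below the other, both barriers taken in electronic energy above the reactant at its lowest located minimum at ωB97M-V/def2-TZVP//B3LYP-D3(BJ)/def2-SVP in the gas phase, came out 5.8 kcal/mol too large.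

Going from the dioxolanyl group to the 3-furyl group on C1, the barrier in electronic energy above the reactant at its lowest located minimum at ωB97M-V/def2-TZVP//B3LYP-D3(BJ)/def2-SVP in the gas phase of the 3-furyl member lies 3.3 kcal/mol above that of the 1,3-dioxolan-2-yl member. The method used for the geometries gives a second reading. The barrier in electronic energy above the reactant at its lowest located minimum at B3LYP-D3(BJ)/def2-SVP in the gas phase for the 1,3-dioxolan-2-yl member, 43.2 kcal/mol, and that for the 3-furyl member, 42.9 kcal/mol, are about the same.

What do the two transition states look like? By bond order is meant the Wiberg bond order in the IAO basis, at B3LYP-D3(BJ)/def2-SVP. The changed group stands on C1, and the two bonds at that atom come up now. In the optimised structures, C1-C5 at the transition state of the 1,3-dioxolan-2-yl member, 2.23 Å, is longer than C1-C8, 1.60 Å. C1-C8 at the transition state of the 3-furyl member, 1.62 Å, is shorter than C1-C5, 2.25 Å. Set beside each other, the two members are about the same in the C1-C5 distance, the C1-C8 distance, the mean share of their change in bond order that the three forming and breaking bonds have made and the synchronicity, all at the transition state.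

The remaining bond is C5-N3, the link to the departing nitrogen. In the computed geometries, C5-N3 at the transition state of the 3-furyl member, 2.09 Å, is shorter than that bond at the transition state of the 1,3-dioxolan-2-yl member, 2.18 Å. How does it stand against the two bonds at C1 in each member? At the transition state of the 1,3-dioxolan-2-yl member, C5-N3 is further along than C1-C5, and at the transition state of the 1,3-dioxolan-2-yl member, C1-C8 is less advanced than C5-N3. At the transition state of the 3-furyl member, C1-C5 is less advanced than C5-N3, and at the transition state of the 3-furyl member, C1-C8 is less advanced than C5-N3. On the path as a whole, the transition state is early in both members.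

Where does the step end? The reaction energy in electronic energy between the separate, relaxed molecules of the two sides at ωB97M-V/def2-TZVP//B3LYP-D3(BJ)/def2-SVP in the gas phase for the 1,3-dioxolan-2-yl member, -35.0 kcal/mol, is lower than that for the 3-furyl member, -32.0 kcal/mol.

And the C5-N3 distance at the transition state: does it go along with the barrier here?

In this pair the lower barrier in electronic energy above the reactant at its lowest located minimum at ωB97M-V/def2-TZVP//B3LYP-D3(BJ)/def2-SVP in the gas phase goes with the longer C5-N3 distance at the transition state.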